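The bond to be made in `C=[CH:9][O:2]/[CH:8]=[CH:3]/ON>>C=[CH:9][CH:3](ON)[CH:8]=[O:2]` is C3-C9, the bond to be broken C9-O2. This step is classed by the bonds that change in it: a carbon-carbon bond forms, a carbon-oxygen bond breaks, a carbon-oxygen single bond becomes a double bond and a carbon-carbon double bond becomes a single bond; the other members are steps that start from one molecule, taken from a public data set and computed anew, that share this pattern. Of a structure only the changing bonds, and which of them have an atom in common, decide on membership; 10 non-hydrogen atoms is the largest member's size. The reactant is a substituted divinyl ether with O2 as the ether oxygen. One side of O2 bears C9, a carbon with one hydrogen that is double-bonded to a terminal methylene group. The other side bears C8, a carbon with one hydrogen that is double-bonded to C3. C3 carries one hydrogen and an aminooxy group, bound through its oxygen and ending in an amino nitrogen; as drawn, O2 and that oxygen stand trans across the double bond between C8 and C3. The vinyl group made up of C9 and its methylene passes from O2 to C3. In the same step C8-O2 rises to a double bond and C3-C8 drops to a single bond. At the saddle point C3, C8, O2 and C9 form a ring of four atoms. The product is an aldehyde: O2 is now the carbonyl oxygen on C8, and C3 bears the formyl group, the vinyl group, the aminooxy group and one hydrogen. Counted from the minimum at the reactant end of the path: electronic energies, gas phase, geometries from B3LYP-D3(BJ)/def2-SVP throughout. At B3LYP-D3(BJ)/def2-SVP this step's barrier is 68.3 kcal/mol, at ωB97M-V/def2-TZVP 68.6 kcal/mol: a move by +0.3 kcal/mol. That move has a median of +1.4 kcal/mol in its class (82 steps computed alike) and runs from -0.2 kcal/mol to +2.8 kcal/mol in eight of ten: this step lies inside that span. A median move of +1.4 kcal/mol is less than the scatter around it: the allowance counts for more than the median; for a next step of this class computed alike, add the class's median to its barrier at B3LYP-D3(BJ)/def2-SVP and allow 1.6 kcal/mol either way for the barrier at ωB97M-V/def2-TZVP: eight of ten or more of the counted steps lay inside. 0.3 kcal/mol is this step's miss with nothing added, 1.1 kcal/mol its miss with the median added (68.3 kcal/mol gives 69.7 kcal/mol, against 68.6 kcal/mol at ωB97M-V/def2-TZVP); the second is within the allowance; here the barrier at B3LYP-D3(BJ)/def2-SVP taken as it is lies nearer than the sum. This step is one of the 82 steps counted.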